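Two hydroxyl groups on neighbouring carbons and a hydroperoxy group on the carbon beside them mark out the reacting atoms in `C[C@@H:3](O)[C@H:6](O)[C@@H:1](C)[O:9]O>>C[C@@H:3](O)[C@@H:1](C)[C@H:6](O)[O:9]O`. The steps of one class all share one pattern of changing bonds between the same elements; in this step a carbon-carbon bond forms, a carbon-oxygen bond forms, a carbon-carbon bond breaks and a carbon-oxygen bond breaks; the members are steps that start from one molecule, taken from two public data sets and computed anew. For the class it counts which bonds change and which of them share an atom, nothing else in the molecule; no member has more than 10 non-hydrogen atoms. The reactant is an open chain of five carbons whose two ends are methyl groups. C3 bears one of these methyl groups, a hydroxyl group and a hydrogen. C6, the middle carbon of the chain, is bonded to both C3 and C1 and bears the second hydroxyl group and a hydrogen. C1 bears the other methyl group, a hydrogen and the hydroperoxy group, which is attached through O9; the outer oxygen of that group carries a hydrogen. Two bonds break and two bonds form. On the carbon side, C6-C3 breaks and C1-C3 forms, and C3 keeps its methyl and hydroxyl groups. On the oxygen side, C1-O9 breaks and C6-O9 forms, and the oxygen-oxygen link of the hydroperoxy group remains intact. At the saddle point the reacting atoms C1, C3, C6 and O9 form a ring of four atoms. The product has a branched carbon skeleton: C1 now bears C3, and C6 is a chain end bearing both a hydroxyl group and the hydroperoxy group. The geometries come from B3LYP-D3(BJ)/def2-SVP; the barriers, electronic energies in the gas phase, count from the minimum at the reactant end of the path. From B3LYP/def2-SVP to B3LYP-D3(BJ)/def2-SVP this step's barrier goes from 81.6 kcal/mol to 80.1 kcal/mol: by -1.5 kcal/mol. In its class, 95 steps computed alike, the same change comes to -0.6 kcal/mol in the median and to between -1.2 kcal/mol and 0.0 kcal/mol in eight of ten: this step lies under the lower end of that span. For a next step of this class computed alike: add the class's median to the barrier at B3LYP/def2-SVP and allow for 0.6 kcal/mol: in eight of ten or more of these steps the sum lay that near the barrier at B3LYP-D3(BJ)/def2-SVP. For this step the sum of 81.6 kcal/mol and the median is 81.0 kcal/mol; the barrier at B3LYP-D3(BJ)/def2-SVP is 80.1 kcal/mol, 0.9 kcal/mol away, outside the allowance; without the median the distance is 1.5 kcal/mol. This step is itself among the 95 steps counted.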